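The bonds to be made in `C[C:8](N)([OH:4])[CH2:2]O.[NH:7]=[CH2:6]>>C[C:8](N)=[O:4].O[CH2:2][CH2:6][NH2:7]` are C2-C6 and N7-H4, and the bonds to be broken are C2-C8 and H4-O4. Its class: steps of two public data sets, computed anew, in which bonds between the same elements form, break and change their order in the same pattern. One reactant is an amino diol, an open chain of three carbons, all species in the step being drawn uncharged. Its central carbon, C8, carries four groups: a methyl group, an amino group, a hydroxyl group made up of O4 and H4, and the methylene carbon C2. That carbon C2 bears two hydrogens and a second hydroxyl group, whose oxygen is not among the reacting atoms. The other reactant is methanimine, drawn with a double bond between the methylene carbon C6 and N7, and N7 bears one hydrogen. Of the bonds that change, C2-C8 and H4-O4 lie in the diol and C6-N7 lies in the imine. C2 parts from C8 and joins C6, so the new bond C2-C6 forms the link between the two carbon frameworks. H4 parts from O4 and joins N7 in the same step. C8-O4 rises to a double bond, and C6-N7 drops to a single bond. At the saddle point the reacting atoms form a ring of six atoms: C8, O4, H4, N7, C6 and C2 in that sequence around it. Two molecules come out of the step. One is acetamide, `C[C:8](N)=[O:4]`, where C8 is now a carbonyl carbon bearing the methyl and amino groups. The other is ethanolamine, `[NH2:7][CH2:6][CH2:2]O`, where N7 is now an amino nitrogen with two hydrogens. The geometries come from B3LYP-D3(BJ)/def2-SVP; the barriers, electronic energies in the gas phase, count from the separated molecules. Between M06-2X/def2-TZVP and ωB97M-V/def2-TZVP this step's barrier moves by +0.9 kcal/mol: from 63.0 kcal/mol to 63.9 kcal/mol. In its class, 130 steps computed alike, the same change comes to +0.6 kcal/mol in the median and to between -0.6 kcal/mol and +1.4 kcal/mol in eight of ten: this step lies inside that span. A next step of this class computed alike: its barrier at M06-2X/def2-TZVP plus the class's median, give or take 1.2 kcal/mol, is what to expect at ωB97M-V/def2-TZVP: it held in eight of ten or more of these steps. For this step the sum is 63.6 kcal/mol and the barrier at ωB97M-V/def2-TZVP 63.9 kcal/mol: 0.3 kcal/mol apart, within the allowance; without the median added the miss is 0.9 kcal/mol; this step is one of the 130 steps counted.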